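The diazo compound `CC[C:9](C)=[N+:7]=[N-:5]` offers a chain of three reacting atoms: C9, N7 and N5. C9 is the carbon end of this chain and bears an ethyl group and a methyl group. N7 is the central nitrogen, with a formal positive charge, and N5 is the terminal nitrogen, with a formal negative charge and no substituent. The alkyne `C[C:4]#[C:2]Br` has two different ends: C2 bears the bromine and C4 bears a methyl group. The two ends of the chain add across the triple bond, and a five-membered ring closes in which C9 keeps its ethyl and methyl groups.

Two orientations are open. On the path with the bromo-bearing carbon at nitrogen, C9-C4 and N5-C2 form, as in `CC[C:9](C)=[N+:7]=[N-:5].C[C:4]#[C:2]Br>>CC[C@@:9]1(C)[N:7]=[N:5][C:2](Br)=[C:4]1C`, and the product is `CC[C@@:9]1(C)[N:7]=[N:5][C:2](Br)=[C:4]1C`. On the path with the bromo-bearing carbon at carbon, C9-C2 and N5-C4 form, and the product is `CC[C@@:9]1(C)[N:7]=[N:5][C:4](C)=[C:2]1Br`. In both products C9-N7 is a single bond and the two alkyne carbons are joined by a double bond.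

The forecaster reasoned that the ethyl and methyl groups would push electron density onto C9 and raise the filled orbital of the dipole. The forecaster thought that C9 would be the nucleophilic end and N5 the electrophilic end. It reasoned that the bromine would withdraw electron density from C2 and polarise the triple bond. It expected the remote carbon C4 to carry the larger coefficient for attack by a nucleophile. It argued that the bromine would outweigh the weak donation from the methyl group on C4. With two groups already on C9, a bond to the methyl-bearing C4 should be preferred over one to the bromine-bearing C2, and the small terminal N5 should tolerate the bromine. The forecaster expected that the path with the bromo-bearing carbon at nitrogen would have the lower barrier, and that the polarisation from a single bromine would set the size of the gap.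

Energies are given in electronic energy at ωB97M-V/def2-TZVP//B3LYP-D3(BJ)/def2-SVP in the gas phase, unless something else is named, and a barrier is counted from the separated molecules. The blind forecast that the bromo-bearing carbon at nitrogen path would have the lower barrier does not hold: the barrier in electronic energy above the separated molecules at ωB97M-V/def2-TZVP//B3LYP-D3(BJ)/def2-SVP in the gas phase on the bromo-bearing carbon at carbon path, 9.8 kcal/mol, is lower than that on the bromo-bearing carbon at nitrogen path, 13.0 kcal/mol. As to the size of the separation, the blind forecast of 2.0 kcal/mol for the gap by which the bromo-bearing carbon at nitrogen path would lie below the other, both barriers taken in electronic energy above the separated molecules at ωB97M-V/def2-TZVP//B3LYP-D3(BJ)/def2-SVP in the gas phase, came out 5.2 kcal/mol too large.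

The two saddle points can now be taken in turn. At each of them the reacting atoms form a ring of five atoms: C9, N7, N5 and the two alkyne carbons. On the route that joins C9 to C4, the optimised structure has C9-C4 at 2.39 Å and N5-C2 at 2.31 Å at the transition state of the bromo-bearing carbon at nitrogen path. On the route that joins C9 to C2, the geometry shows C9-C2 at 2.33 Å and N5-C4 at 2.40 Å at the transition state of the bromo-bearing carbon at carbon path.

The barrier in electronic energy above the separated molecules at ωB97M-V/def2-TZVP//B3LYP-D3(BJ)/def2-SVP in the gas phase of the bromo-bearing carbon at carbon path lies 3.2 kcal/mol below that of the bromo-bearing carbon at nitrogen path. On these barriers, the bromo-bearing carbon at carbon path is favoured over the bromo-bearing carbon at nitrogen path, of the paths computed.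

What then separates the two saddle points? The bond orders are of Wiberg's kind, in the IAO basis, at B3LYP-D3(BJ)/def2-SVP. How far the forming bonds have come is one question: the mean share of their change in bond order that the two forming bonds have made at the transition state of the bromo-bearing carbon at nitrogen path, 23%, and that at the transition state of the bromo-bearing carbon at carbon path, 22%, are about the same. Position on the path is a second: the transition state is early in both paths. The balance between the two forming bonds is a third: the synchronicity at the transition state of the bromo-bearing carbon at nitrogen path, 0.93, is larger than that at the transition state of the bromo-bearing carbon at carbon path, 0.85.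

The two products differ in where the bromine stands on the ring: on the carbon next to N5 in one, on the carbon next to C9 in the other. For these two ends of the reaction, the reaction energy in electronic energy between the separate, relaxed molecules of the two sides at ωB97M-V/def2-TZVP//B3LYP-D3(BJ)/def2-SVP in the gas phase on the bromo-bearing carbon at nitrogen path, -65.5 kcal/mol, is higher than that on the bromo-bearing carbon at carbon path, -67.2 kcal/mol. One further pair of barriers completes the comparison: the barrier in electronic energy above the separated molecules at B3LYP-D3(BJ)/def2-SVP in the gas phase on the bromo-bearing carbon at carbon path, 6.4 kcal/mol, is lower than that on the bromo-bearing carbon at nitrogen path, 10.2 kcal/mol.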